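Start with what sits on the reacting atoms in `C/[N+:8]([CH2-:3])=[CH:4]\[C:5](C)=O.c1cc([C:6]#[CH:2])co1>>C[N:8]1[CH2:3][C:6](c2ccoc2)=[CH:2][C@H:4]1[C:5](C)=O`. On the left, N8 carries a methyl group and the positive charge as drawn. It stands between two carbons. C3 is a bare methylene end with the negative charge as drawn, and C4 is joined to N8 by a double bond and carries one hydrogen and an acetyl group, whose carbonyl carbon is C5. In the other partner, a triple bond joins C6 and C2. C6 carries the furan ring, and C2 is the terminal carbon with its hydrogen.

As drawn, from left to right, this step is a 1,3-dipolar cycloaddition of an azomethine ylide to an alkyne.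

Two bonds form, C4-C2 and C3-C6. The product is a five-membered ring with one nitrogen in it. The triple bond between C2 and C6 is drawn as a double bond there, and the double bond between C4 and N8 as a single bond, with the furan still on C6 and the acetyl group still on C4.

From the structures alone, the forecaster reasoned that the acetyl group would spread out the ylide charge and steady the dipole. That should raise the barrier somewhat. The furan on C6 should act as a modest electron donor to the triple bond. The forecaster judged the alkyne a reasonable partner and not a strongly activated one. On the energy of the whole step, the forecaster reasoned that two strong sigma bonds would replace one alkyne pi bond and the weak ylide pi system. The forecaster expected the loss of acetyl conjugation to temper that gain.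

For everything below, the level is ωB97M-V/def2-TZVP//B3LYP-D3(BJ)/def2-SVP in the gas phase, the energies are given in electronic energy and a barrier is counted from the separated molecules, unless something else is named. The climb to the saddle point comes out as a barrier of 5.6 kcal/mol in electronic energy above the separated molecules at ωB97M-V/def2-TZVP//B3LYP-D3(BJ)/def2-SVP in the gas phase. The blind forecast of 12.0 kcal/mol for the barrier in electronic energy above the separated molecules at ωB97M-V/def2-TZVP//B3LYP-D3(BJ)/def2-SVP in the gas phase came out 6.4 kcal/mol too high.

A careful reader will want the same structures scored by other methods. On the geometries optimised at B3LYP-D3(BJ)/def2-SVP, the saddle point's and those of the minima on both sides, the barrier in electronic energy above the separated molecules in the gas phase comes to 3.1 kcal/mol at B3LYP-D3(BJ)/def2-SVP, 10.2 kcal/mol at B3LYP/6-31G(d), 5.8 kcal/mol at B3LYP-D3(BJ)/def2-TZVP, 4.7 kcal/mol at ωB97X-D/def2-SVP and 5.6 kcal/mol at ωB97M-V/def2-TZVP. Now take the method that produced the geometries as the reference and go through the others one at a time. Going from B3LYP-D3(BJ)/def2-SVP to B3LYP-D3(BJ)/def2-TZVP//B3LYP-D3(BJ)/def2-SVP, in electronic energy in the gas phase, raises the barrier, counted from the separated molecules, by 2.7 kcal/mol. Next, going from B3LYP-D3(BJ)/def2-SVP to ωB97X-D/def2-SVP//B3LYP-D3(BJ)/def2-SVP, in electronic energy in the gas phase, raises the barrier, counted from the separated molecules, by 1.6 kcal/mol. Last, going from B3LYP-D3(BJ)/def2-SVP to B3LYP/6-31G(d)//B3LYP-D3(BJ)/def2-SVP, in electronic energy in the gas phase, raises the barrier, counted from the separated molecules, by 7.1 kcal/mol.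

That leaves where the step leads. The path has a reaction energy of -67.2 kcal/mol in electronic energy between the minima at the two ends of the path at ωB97M-V/def2-TZVP//B3LYP-D3(BJ)/def2-SVP in the gas phase. The same path has a reaction energy of -61.2 kcal/mol in electronic energy between the minima at the two ends of the path at B3LYP-D3(BJ)/def2-SVP in the gas phase. The two sides have a reaction energy of -76.3 kcal/mol in electronic energy between the separate, relaxed molecules of the two sides at ωB97M-V/def2-TZVP//B3LYP-D3(BJ)/def2-SVP in the gas phase. The blind forecast of -52.0 kcal/mol for the reaction energy in electronic energy between the separate, relaxed molecules of the two sides at ωB97M-V/def2-TZVP//B3LYP-D3(BJ)/def2-SVP in the gas phase came out 24.3 kcal/mol too high.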